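An aryl ring, a ketene unit and a trifluoromethyl group sit on or next to the reacting atoms of this reaction as drawn: `O=[N+]([O-])c1cccc([C:7]([CH:3]=[C:5]=[O:2])=[O:4])c1.FC(F)(F)[CH:10]=[O:1]>>O=[N+]([O-])c1cccc([C:7]2=[CH:3][C:5](=[O:2])[O:1][C@@H:10](C(F)(F)F)[O:4]2)c1`.

The step drawn here, read from left to right, is a [4+2] cycloaddition of an alpha-oxoketene with a carbonyl compound to a 1,3-dioxin-4-one.

What is the first molecule? `[O:2]=[C:5]=[CH:3][C:7](=[O:4])c1cccc([N+](=O)[O-])c1` holds a ketone and a ketene in one chain. C7 is the ketone carbon: it bears the double bond to O4, an aryl ring with a nitro group meta to C7, and C3. C3 carries one hydrogen and a double bond to C5, and C5 has its second double bond to O2. The aryl ring and the nitro group hold no reacting atom.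

What is the second molecule? `[O:1]=[CH:10]C(F)(F)F` is trifluoroacetaldehyde. C10 carries one hydrogen, the trifluoromethyl group and a double bond to O1.

Which atoms of the two molecules meet? O4 of the ketone meets C10 of the aldehyde, and O1 of the aldehyde meets C5 of the ketene. Two bonds form: O4-C10 forms and C5-O1 forms.

Which bonds inside the two molecules change as drawn? O4-C7 drops to a single bond, and C10-O1 drops to a single bond. C3-C5 drops to a single bond, and C7-C3 rises to a double bond.

What is new in the product? `[O:2]=[C:5]1[CH:3]=[C:7](c2cccc([N+](=O)[O-])c2)[O:4][C@H:10](C(F)(F)F)[O:1]1` holds a new six-membered ring with two oxygen atoms in it, and the aryl ring is now a substituent on that ring. C10 now bears O1, O4, its hydrogen and the trifluoromethyl group, and it is a stereocentre as drawn. C5 now bears O1 beside O2.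

Barriers from the complex of the two partners, in electronic energy, in the gas phase, on geometries optimised at B3LYP-D3(BJ)/def2-SVP. Counted from the separated molecules this step's barrier at B3LYP/def2-SVP is 2.4 kcal/mol: the two first bind to a complex 4.4 kcal/mol below them, and it is from that complex that the climb to the saddle point starts; so the barriers here count from it. The depth of the complex is no sharp number here: in a double-zeta basis close partners borrow each other's basis functions, and that lowers both the complex and the transition state by a few kcal/mol against the separated molecules.

At B3LYP/def2-SVP this step's barrier is 6.8 kcal/mol, at B3LYP-D3(BJ)/def2-SVP 7.0 kcal/mol: a move by +0.2 kcal/mol. For that change the class's median is -0.7 kcal/mol over 248 steps computed alike; eight of ten lie between -1.7 kcal/mol and +1.4 kcal/mol; this step lies inside that span. In eight of ten or more of these steps the class's median, added to the barrier at B3LYP/def2-SVP, gave the barrier at B3LYP-D3(BJ)/def2-SVP to within 2.1 kcal/mol: on a next step of the class computed alike allow for that much. This step's own sum, 6.1 kcal/mol, misses its barrier at B3LYP-D3(BJ)/def2-SVP by 0.9 kcal/mol: within the allowance; with nothing added the two barriers lie 0.2 kcal/mol apart; this step is one of the 248 steps counted.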